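Begin with the ring of atoms in which the bonds change, and read it off the reaction as drawn: `N[CH:4]1[C:2](=O)[O:6][C:5]1=O>>N[CH:4]=[C:2]=O.O=[C:5]=[O:6]`. The steps of one class all share one pattern of changing bonds between the same elements; in this step a carbon-carbon bond breaks, a carbon-oxygen bond breaks, a carbon-carbon single bond becomes a double bond and a carbon-oxygen single bond becomes a double bond; the members are steps that start from one molecule, taken from two public data sets and computed anew. In the steps of one class the same bonds change and the same ones share an atom; the members have at most 9 non-hydrogen atoms.

What do you have on the left? One molecule, a cyclic anhydride. Its ring has four atoms: C4, C2, O6 and C5. You find O6 between the two carbonyl carbons, C2 and C5, and each of these bears a doubly bonded oxygen outside the ring. C4 stands between the same two carbons, and it bears an amino group and one hydrogen. Which bonds are lost? Look at C4-C5 and C2-O6: these two share no atom, and both break. At the saddle point the reacting atoms form a ring of four atoms. What do you have on the right? Two molecules, `N[CH:4]=[C:2]=O` and `O=[C:5]=[O:6]`. C5-O6 rises to a double bond, and C5, now bearing two doubly bonded oxygens, is the carbon of carbon dioxide. C4-C2 rises to a double bond, and this new bond makes the other fragment an aminoketene: C4 now bears the amino group, one hydrogen and the double bond to C2, and C2 bears a double bond on each side.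

The two barriers are taken from the minimum at the reactant end of the path; one level serves throughout, B3LYP-D3(BJ)/def2-SVP, for geometries and harmonic frequencies too; free energies are for an ideal gas at 1 atm, 298.15 K; in this class one molecule passes through the saddle point. The Gibbs free energy of activation is the electronic barrier plus the changes in zero-point energy and thermal enthalpy, plus the entropy term, which is minus the temperature times the change in entropy. This step's barrier is 28.5 kcal/mol in electronic energy and 25.3 kcal/mol in free energy: a correction of -3.2 kcal/mol. By itself the entropy term is -1.1 kcal/mol: on one molecule's way to the saddle point, translation and nearly all rotation stay as they were. -3.5 kcal/mol is the median correction over 90 of the class's steps, and -4.6 kcal/mol to -2.7 kcal/mol holds four in five of them; the step told here lies inside that range. Taking 3.5 kcal/mol off the electronic barrier of each of these steps gave the one in free energy to within 1.1 kcal/mol in at least four cases in five: the margin to keep. For this step the median correction gives 25.0 kcal/mol, the computed barrier 25.3 kcal/mol: a gap of 0.3 kcal/mol, inside the margin.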